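`C[C:5](C)=[N:3][O:7][CH:9]=O`

Two methyl groups sit on C5, and C5 is double-bonded to N3. N3 carries O7, and O7 carries a formyl group whose carbon is C9. The reaction as drawn is `C[C:5](C)=[N:3][O:7][CH:9]=O>>C[C:5](C)([N:3]=[O:7])[CH:9]=O`. The formyl carbon C9 leaves O7 and ends up on C5, the carbon with the two methyl groups. C5-C9 forms and C9-O7 breaks, while C5-N3 drops to a single bond and O7-N3 rises to a double bond. At the transition state C5, N3, O7 and C9 form a ring of four atoms.

From the structures alone, the cost of this move should lie in the tight four-atom ring and in the carbon-oxygen bond that would have to break. The forecaster judged that the product would lie above the reactant in energy, and it expected the transition state to sit late for that reason. The forecaster argued that C9 could reach C5 only after swinging away from O7. On that reading C9-O7 should change before C5-C9. The passage should run in one stage with no intermediate on the way.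

Now to the path itself, starting from the reactant end. What follows is electronic energy at B3LYP-D3(BJ)/def2-SVP in the gas phase wherever nothing else is named, with each barrier counted from the minimum at the reactant end of the path. The bond orders are of Wiberg's kind, in the IAO basis. The bonds to watch are C5-C9 and C9-O7. In the calculation, 4% into the stretch of the path in which the bonds change, the electronic energy at B3LYP-D3(BJ)/def2-SVP in the gas phase stands at 29.7 kcal/mol above the minimum at the reactant end of the path; C5-C9 is 2.52 Å long (bond order 0.01), C9-O7 is 1.40 Å long (0.97).

Where does the transition state lie? The transition state lies at 54% of the stretch of the path in which the bonds change. As for its character, the blind forecast that the transition state would be late does not hold: judged by how far the bond changes have come at the transition state, 49% on average (under 40% early, over 60% late), the transition state is central; the per cent of the stretch says where it lies on the way, which is another measure.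

How high is the climb to that point? The calculation shows a barrier in electronic energy above the minimum at the reactant end of the path at ωB97M-V/def2-TZVP//B3LYP-D3(BJ)/def2-SVP in the gas phase that comes to 78.1 kcal/mol. Next to it stands a barrier in electronic energy above the minimum at the reactant end of the path at B3LYP-D3(BJ)/def2-SVP in the gas phase that comes to 74.6 kcal/mol. The blind forecast of 41.0 kcal/mol for the barrier in electronic energy above the minimum at the reactant end of the path at B3LYP-D3(BJ)/def2-SVP in the gas phase was 33.6 kcal/mol too low.

Do the two bonds change together or one after the other? C9-O7 reaches half of its change at 49% of the stretch of the path in which the bonds change, and C5-C9 reaches half of its change at 59% of that stretch. The blind forecast that C9-O7 would change before C5-C9 along the path has the numbers leaning in its favour: they put C9-O7 ahead, though not by enough on every measure for a firm call.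

What shape does the path have between its two ends? The forecast that the path would run in one stage holds: the path runs in one stage.

The bonds to read once more are C5-C9 and C9-O7. 96% into the stretch of the path in which the bonds change, the electronic energy at B3LYP-D3(BJ)/def2-SVP in the gas phase stands at 45.4 kcal/mol above the minimum at the reactant end of the path; C5-C9 is 1.65 Å long (bond order 0.86), C9-O7 is 2.26 Å long (0.06). At 96% of that stretch the path is not yet at its end: the energy there lies 17.2 kcal/mol above the minimum at the product end of the path. The calculation gives a 28.2 kcal/mol reaction energy in electronic energy between the minima at the two ends of the path at B3LYP-D3(BJ)/def2-SVP in the gas phase.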